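`[CH:7]#[N+:1][O-:6].COC(=O)[C:9](C(F)(F)F)=[O:3]`

As drawn, C9 of the carbonyl partner carries a trifluoromethyl group and a methyl ester group, and C7, the carbon end of the other partner, carries a single hydrogen. The step as drawn is `[CH:7]#[N+:1][O-:6].COC(=O)[C:9](C(F)(F)F)=[O:3]>>COC(=O)[C@:9]1(C(F)(F)F)[O:6][N:1]=[CH:7][O:3]1`. As drawn, from left to right, this step is a 1,3-dipolar cycloaddition of a nitrile oxide to a carbonyl group. On the left stands the nitrile oxide `[CH:7]#[N+:1][O-:6]`, a chain of C7, N1 and O6 with a triple bond between C7 and N1, a formal positive charge on N1 and a formal negative charge on O6. Beside it stands `COC(=O)[C:9](C(F)(F)F)=[O:3]`, whose reacting carbonyl group is the double bond O3-C9, with the ester carbonyl attached at C9. On the right stands a single molecule, `COC(=O)[C@:9]1(C(F)(F)F)[O:6][N:1]=[CH:7][O:3]1`, with a five-membered ring of C9, O6, N1, C7 and O3. Two bonds are new on that side: C7-O3 joins the carbon of the nitrile oxide to the carbonyl oxygen, and O6-C9 joins the oxygen of the nitrile oxide to the carbonyl carbon. O3-C9 drops to a single bond, and C7-N1 is drawn as a double bond in the ring, in place of the triple bond. The formal charges on N1 and O6 are absent from the product. C9 bears four different groups there: O3, O6, the trifluoromethyl group and the ester group, and the product is drawn with one configuration at C9. The geometries come from B3LYP-D3(BJ)/def2-SVP and stay the same at both levels; the comparison is of electronic energies in the gas phase; a reaction energy is the difference between the separate, relaxed molecules of the two sides. The reaction energy of this step is -35.4 kcal/mol at B3LYP-D3(BJ)/def2-SVP, -42.1 kcal/mol at ωB97M-V/def2-TZVP; that is a shift of -6.7 kcal/mol. Among the 73 steps counted for this class, the median shift is -7.9 kcal/mol and eight of ten fall between -9.0 kcal/mol and -6.8 kcal/mol; among those counted, this step lies over that span. Given a further step of the class, the reaction energy at ωB97M-V/def2-TZVP is estimated as the one at B3LYP-D3(BJ)/def2-SVP less 7.9 kcal/mol, with a margin of 1.1 kcal/mol (how far the span above reaches from its median); what the margin covers is the shift's spread among the counted steps, not the error of either level. For this step the rule yields -35.4 kcal/mol less 7.9 kcal/mol, that is -43.3 kcal/mol, against -42.1 kcal/mol at ωB97M-V/def2-TZVP, a gap of 1.2 kcal/mol, outside the margin.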